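In `O=[C:2]=[C:5](Cl)Cl.FC(F)(F)[C:7]#[CH:6]>>O=[C:2]1[C:5](Cl)(Cl)[C:7](C(F)(F)F)=[CH:6]1`, the ketene `O=[C:2]=[C:5](Cl)Cl` carries two chlorines on C5 and its oxygen on C2, and the alkyne `[CH:6]#[C:7]C(F)(F)F` carries the trifluoromethyl group on C7 and a hydrogen on C6. Two bonds form, C5-C7 and C2-C6, and C5-C2 drops to a single bond. The triple bond C6-C7 is drawn as a double bond in the product `O=[C:2]1[CH:6]=[C:7](C(F)(F)F)[C:5]1(Cl)Cl`. That product holds a four-membered ring. The second member of the pair starts from `[CH:6]#[C:7]C(F)F`, and its ketene partner is the same. One fluorine of the group on C7 is replaced there by hydrogen, and everything else stays as drawn. The change therefore sits directly on an atom that gains a bond, and one atom away from C6, the alkyne end of the other new bond. What does this exchange do to the barrier? How are the two new bonds placed at each transition state, and where does the step end? For the energies, unless the sentence names something else, read every energy as electronic energy at ωB97M-V/def2-TZVP on geometries from B3LYP-D3(BJ)/def2-SVP in the gas phase and every barrier as measured from the complex of the two partners. Passing between the two groups on C7, from the difluoromethyl member to the trifluoromethyl member the barrier in electronic energy above the complex of the two partners at ωB97M-V/def2-TZVP//B3LYP-D3(BJ)/def2-SVP in the gas phase goes up by 2.0 kcal/mol, from 26.2 kcal/mol to 28.2 kcal/mol. The group stands on C7. The next bond to ask about is C5-C7, set beside C2-C6 at the other end of the alkyne. C5-C7 at the transition state of the difluoromethyl member, 2.87 Å, is longer than C2-C6, 1.79 Å, and C2-C6 at the transition state of the trifluoromethyl member, 1.79 Å, is shorter than C5-C7, 2.88 Å. Bond orders are Wiberg bond orders in the IAO basis, at B3LYP-D3(BJ)/def2-SVP. Which of the two new bonds has come further in each member? At the transition state of the difluoromethyl member, C5-C7 is less advanced than C2-C6, and C2-C6 is further along than C5-C7 at the transition state of the trifluoromethyl member. Setting the pair side by side, the two members are about the same in the C5-C7 distance, the C2-C6 distance, the mean share of their change in bond order that the two forming bonds have made and the synchronicity, all at the transition state. And where on the path does the saddle point stand? In the calculation, the transition state is early in both members. The path then runs on to the ring. At its far end, the reaction energy in electronic energy between the minima at the two ends of the path at ωB97M-V/def2-TZVP//B3LYP-D3(BJ)/def2-SVP in the gas phase for the difluoromethyl member, -51.9 kcal/mol, and that for the trifluoromethyl member, -52.7 kcal/mol, are about the same. For a second view of the barriers, the calculation has a 20.8 kcal/mol barrier in electronic energy above the complex of the two partners at B3LYP-D3(BJ)/def2-SVP in the gas phase for the difluoromethyl member and a 22.1 kcal/mol barrier in electronic energy above the complex of the two partners at B3LYP-D3(BJ)/def2-SVP in the gas phase for the trifluoromethyl member.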